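Which bonds have to be made and broken, between which named atoms, in the step `C[N+:5](C)([CH2-:4])[CH2:1][CH3:2]>>C[N:5](C)[CH3:4].[CH2:1]=[CH2:2]`?

The step drawn here, read from left to right, is an alpha',beta elimination of a free ammonium ylide over five centres, the ylide carbon taking the beta hydrogen, giving an alkene and a tertiary amine.

H2-C4 is the new bond; H2-C2 and C1-N5 are lost. C2-C1 rises to a double bond. The five centres are C4, N5, C1, C2 and H2. The reactant `[CH2-:4][N+:5](C)(C)[CH2:1][CH3:2]` is a neutral molecule with two formal charges: N5 bears the positive one, and C4, a methylene carbon bonded to N5, bears the negative one. Besides C4, N5 carries two methyl groups and an ethyl group, whose methylene end C1 is bonded to N5 and whose methyl end C2 holds H2. The product side has two separate neutral molecules. One is trimethylamine, `C[N:5](C)[CH3:4]`, in which N5 has no formal charge and carries three methyl groups, one of them C4 with the former H2 on it. The other is ethene, `[CH2:1]=[CH2:2]`, made up of C1 and C2 with two hydrogens on each.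

Reaction energies are differences between the separate, relaxed molecules of the two sides; one set of geometries, optimised at B3LYP-D3(BJ)/def2-SVP, serves both levels; electronic energies in the gas phase are used throughout.

This step's reaction energy reads -37.7 kcal/mol at B3LYP-D3(BJ)/def2-SVP and -38.4 kcal/mol at B3LYP-D3(BJ)/def2-TZVP: a shift of -0.7 kcal/mol.

Within the class, over 35 counted steps, the median shift is -2.2 kcal/mol and eight of ten fall between -3.3 kcal/mol and -1.0 kcal/mol; this step is among those counted and lies over that span.

As to a further step of the class, the reaction energy at B3LYP-D3(BJ)/def2-TZVP is estimated as the one at B3LYP-D3(BJ)/def2-SVP less 2.2 kcal/mol, allowing 1.2 kcal/mol, that span's farthest reach from its median; the margin tells how well the one level can stand in for the other in this class, not how accurate either is; a margin of more than half the median (1.2 kcal/mol on 2.2 kcal/mol) leaves the sign of the shift settled in eight cases of ten and its size open between -3.3 kcal/mol and -1.0 kcal/mol: what carries over is which way, not how far.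

For this step the rule yields -37.7 kcal/mol less 2.2 kcal/mol, that is -39.9 kcal/mol; at B3LYP-D3(BJ)/def2-TZVP the calculation gives -38.4 kcal/mol; the difference, 1.5 kcal/mol, is outside the margin; without the median shift the two values lie 0.7 kcal/mol apart: on this step the rule widens the gap.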